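`C[C:2](C)([C:5](N)=O)[CH2:7][O:6]N`

Let me start with what is drawn. C2 is a quaternary carbon. It carries two methyl groups, the amide carbon C5 and the methylene carbon C7. C7 carries O6, and O6 carries an amino group. C5 carries a carbonyl oxygen and an amino group of its own. So the amide group and the oxygen arm both hang on C2, and C2 bears no hydrogen. The reaction as drawn is `C[C:2](C)([C:5](N)=O)[CH2:7][O:6]N>>C[C:2](C)=[CH2:7].N[O:6][C:5](N)=O`.

Now I read the changes off that line. C5-O6 forms. C2-C5 breaks. C7-O6 breaks. C2-C7 rises to a double bond. That makes one bond formed and two broken. The reacting atoms C2, C5, O6 and C7 form a ring of four atoms at the transition state. So the amide group moves from C2 onto O6. C2 keeps both methyl groups. C7 keeps its two hydrogens. O6 keeps its amino group and ends up between that nitrogen and C5. I take this as settled.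

What should happen along the way? I go through the forecaster's reasoning before any number. The forecaster reasoned that a transfer through four centres should be costly. It thought that O6 would be a good donor to C5. It also expected the stable alkene to ease the cost somewhat. The forecaster concluded on a single figure for the barrier.

Next comes the sequence it pictured. The forecaster pictured O6 leaning toward C5 as the opening move. The carbonyl carbon should pyramidalize as that contact tightens. The forecaster reasoned that C2-C5 would lengthen next, because the forming bond to O6 should compensate for it. It judged C7-O6 to be the sturdier bond. That bond should give way only once C2 was ready to pair with C7. So C2-C5 should change before C7-O6. The path should then run in two stages, an addition-like phase and then a fragmentation phase. The forecaster also reasoned that all the bonds would be partly developed when the energy peaks. The transition state should therefore be central.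

Now I need energies. Unless something else is named, an energy here is an electronic energy at B3LYP-D3(BJ)/def2-SVP in the gas phase, and a barrier is counted from the minimum at the reactant end of the path. I also need a way to count bonds. Charges are IAO charges and bond orders are Wiberg bond orders in the IAO basis.

I walk the path from the reactant end. I want the three bonds that carry the change, at one point on the way up. At 52% of the stretch of the path in which the bonds change the electronic energy at B3LYP-D3(BJ)/def2-SVP in the gas phase is 63.2 kcal/mol above the minimum at the reactant end of the path, with C5-O6 at 1.73 Å (bond order 0.49), C2-C5 at 1.98 Å (0.51), C7-O6 at 1.86 Å (0.51).

Do the new bond at O6 and the old bond at C2 go one after the other? I ask this of C5-O6 and C2-C5 directly. Along the path C5-O6 and C2-C5 change together. As for C2-C5 against C7-O6, the blind forecast that C2-C5 would change before C7-O6 along the path stays open: the calculation does not settle it. What shape does the whole course have? The forecast that the path would run in two stages does not hold: the path has a single stage.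

Where is the top? The transition state lies at 59% of the stretch of the path in which the bonds change. On the place of that saddle point, the blind forecast that the transition state would be central holds: judged by how far the bond changes have come, the transition state is central.

How high is it? The climb comes out as a barrier of 64.7 kcal/mol in electronic energy above the minimum at the reactant end of the path at B3LYP-D3(BJ)/def2-SVP in the gas phase. Beside it stands a barrier of 70.9 kcal/mol in electronic energy above the minimum at the reactant end of the path at ωB97M-V/def2-TZVP//B3LYP-D3(BJ)/def2-SVP in the gas phase. The blind forecast of 48.0 kcal/mol for the barrier in electronic energy above the minimum at the reactant end of the path at B3LYP-D3(BJ)/def2-SVP in the gas phase was 16.7 kcal/mol too low.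

Past the top I return to the same three bonds. I take one last look at them on the way down. At 96% of the stretch of the path in which the bonds change the electronic energy at B3LYP-D3(BJ)/def2-SVP in the gas phase is 35.6 kcal/mol above the minimum at the reactant end of the path, with C5-O6 at 1.43 Å (bond order 0.91), C2-C5 at 2.47 Å (0.04), C7-O6 at 2.22 Å (0.04). Even so, the point at 96% of that stretch is not the path's end: its energy stands 33.5 kcal/mol above the minimum at the product end of the path. The calculation gives a reaction energy of 2.1 kcal/mol in electronic energy between the minima at the two ends of the path at B3LYP-D3(BJ)/def2-SVP in the gas phase.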